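The bonds at stake: in `C/[CH:1]=[CH:7]/[CH2:8][O:4][c:6]1cc[c:2](CO)[cH:10][cH:11]1>>C[C@@H:1]([CH:7]=[CH2:8])[C@H:11]1[C:6](=[O:4])C=C[C:2](CO)=[CH:10]1` the bond to be made is C11-C1 and the bond to be broken is O4-C8. As drawn, from left to right, this step is a Claisen-type [3,3]-sigmatropic rearrangement of an allyl vinyl or allyl aryl ether, sulfide or amine.

Take the left side as a synthetic chemist reads it. The starting material is an aryl ether, `C/[CH:1]=[CH:7]/[CH2:8][O:4][c:6]1cc[c:2](CO)[cH:10][cH:11]1`. Its oxygen, O4, stands between two carbons: C6, a carbon of a benzene ring, and C8, the methylene end of a four-carbon chain. That chain runs from C8 to C7 and on to C1, and C7 and C1 share a double bond, drawn trans. C1 carries a methyl group and one hydrogen, and C7 carries one hydrogen. On the ring, C11 is the neighbour of C6 and carries a hydrogen. C10 is the next carbon along and carries a hydrogen too. C2 stands straight across the ring from C6 and carries a hydroxymethyl group.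

The right side is `[CH2:8]=[CH:7][C@H:1](C)[C@@H:11]1[CH:10]=[C:2](CO)C=C[C:6]1=[O:4]`, a cyclohexadienone. O4 has left C8 and stays on C6, where C6-O4 rises to a double bond, the ketone. The side chain is now attached to the ring through C1, at C11, and C11 is a saturated ring carbon with one hydrogen and that side chain. C11-C6 drops to a single bond. C11-C10 drops to a single bond as well. C10-C2 rises to a double bond, and C2 still holds the hydroxymethyl group. The two unlabelled ring carbons are drawn as a carbon-carbon double bond beside the ketone. In the side chain, C7-C1 drops to a single bond and C8-C7 rises to a double bond. The alkene thus stands at the end of the chain, as a vinyl group on C1, and C1 still carries its methyl group and its hydrogen. C1 and C11 are both drawn as stereocentres in the product.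

In the calculation, the saddle point has six of the eight labelled atoms in a ring, C1, C7, C8, O4, C6 and C11, and that ring has a boat shape. C11-C10 and C10-C2 lie outside it.

At B3LYP-D3(BJ)/def2-SVP in the gas phase: electronic energies, counted from the minimum at the reactant end of the path; a bond's progress is the share made of its change in Wiberg bond order between the path's two ends. 35.8 kcal/mol is the barrier, +13.1 kcal/mol the reaction energy. The saddle point has C11-C1 at 2.30 Å (bond order 0.33) and O4-C8 at 2.32 Å (bond order 0.18). 58%: so far, on the mean, the two forming and breaking bonds have come at the saddle point; over 2,117 steps of the class, computed alike, the median is 44%, and the middle eight tenths run from 37% to 54%: this step lies over the upper end of that span. Halved at the median of their reaction energies, -16.3 kcal/mol, these steps show a median of 41% at the saddle points of the more downhill half and of 46% in the other half: in this class the bonds have come less far at the saddle points of the more downhill steps; this step is of the less downhill half. Three classes, computed alike and ordered by their median reaction energies, each with that median and, behind it, the median of how far the bonds have come at its saddle points: a 1,3-dipolar cycloaddition of an azimine to an alkyne, 158 steps: -51.5 kcal/mol, 30%; this step's class, 2,117 steps: -16.3 kcal/mol, 44%; a [1,5]-sigmatropic shift of a silyl group around a cyclopentadiene ring, 152 steps: +1.4 kcal/mol, 51%. A next step of this step's class has 10 points to allow for around the class's median: eight of ten or more of its steps keep within that; less far the more downhill that next step is.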